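Let us begin with what is drawn on the board: `C(=C\[C@H]1[C@H]([OH:6])[C@@H](/C=C/C=C/C)CO1)/C=C.c1c(N(C)C)cc[n+:5](c1)[C:9](=O)C.O=[C:4]([O-:3])C(C)C>>O1C[C@H](/C=C/C=C/C)[C@@H]([O:6][C:9](=O)C)[C@@H]1/C=C/C=C.CC(C)[C:4](=O)[OH:3].[n:5]1ccc(cc1)N(C)C`.

The change drawn is an acyl transfer from an acyl pyridinium ion to an alcohol, with a carboxylate taking the proton.

We read the left side species by species. The substrate has a five-membered ring with one ring oxygen and two diene chains, and O6 sits on a ring carbon and carries H6. In the acetyl dimethylaminopyridinium, the acetyl carbon C9 is bonded to the ring nitrogen N5, which bears the formal positive charge. In the isobutyrate, O3 bears the formal negative charge and is bonded to C4. So the left side holds one positive and one negative charge, and the right side holds none. On the right we find the acetate ester, with O6 bonded to C9, then the acid, with the former H6 on O3, and finally the neutral pyridine. O6-C9 forms and H6-O3 forms, while C9-N5 breaks and O6-H6 breaks.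

The forecaster was given the drawings, the bonds that change, the method and what was asked, and no number. The forecaster pictured a tight ion pair on the left of the arrow. It reasoned that neutralising the charges gives a strong drive toward the products, so that drive should pull the barrier down. Against that, the forecaster argued that electrostatics bind the ion pair and that the carboxylate must give up some of that attraction. The carboxylate would have to reorganise to reach the transition state. The forecaster weighed these two pulls and named a figure for the barrier.

For the proton, the forecaster reasoned that O6 needs alkoxide-like character to attack C9. The forecaster thought the carboxylate strongly basic in the gas phase. H6 should be past the midpoint at the saddle point, closer to O3 than to O6. The forecaster guessed a length for H6-O3 and a length for O6-H6 to match.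

Now we turn to the calculation. The origin of both energies and geometries is OrbMol v2, a neural network potential. The potential imitates ωB97M-V with def2-TZVPD. The electronic energies were corrected by a small network trained on like steps at the potential's target DFT level. Before we write any energy on the board, gas-phase electronic energy is meant, counted from the reactant-side minimum; in that minimum the molecules lie together as a single complex.

How high is the step? It faces a barrier of 4.0 kcal/mol, and the blind forecast of 12.5 kcal/mol for the barrier lay 8.5 kcal/mol too high. Across the whole step we write a reaction energy that comes to -18.3 kcal/mol between the two end minima, where the products remain together as one complex. One conformer and arrangement of the partners was followed, and a lower one is not ruled out.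

Take the carbon centre C9 next. We write down C9-N5 measuring 1.48 Å at the reactant end of the path. On the next line go C9-N5 measuring 1.52 Å at the saddle point and O6-C9 measuring 2.02 Å in the transition state. The third line has O6-C9 at 1.36 Å at the path's product end.

How far has each bond changed? For this question, the bond orders are Wiberg's, taken from GFN2-xTB. The carbon centre carries O6-C9 with a bond order of 0.26 at the transition state and C9-N5 with a bond order of 0.83. The isobutyrate adds C4-O3 with a bond order of 1.34. Around the proton we have O6-H6 with a bond order of 0.39 and H6-O3 with a bond order of 0.43.

Now the lengths around H6. On one side of the step stands O6-H6 measuring 1.01 Å at the path's reactant end, and on the other H6-O3 measuring 0.98 Å at the end of the path. The alcohol oxygen shows O6-H6 of length 1.20 Å at the saddle, and the guess of 1.30 Å for O6-H6 turned out 0.10 Å too long. Across from it, on the carboxylate, sits H6-O3 measuring 1.21 Å at the saddle point, and the guess of 1.13 Å for H6-O3 came out 0.08 Å too short. The electronic energies include no zero-point energy, while a hydrogen moves in this step. At the end of this path the pyridine has left the carbon; a shallow tetrahedral adduct on the way is not ruled out at the reference level.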